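`CC(=O)[C:8]#[N+:5][O-:9].c1cncc([C:4]#[CH:6])c1`

An acetyl group sits directly on C8 of `CC(=O)[C:8]#[N+:5][O-:9]`, and C8 carries nothing else besides its bond to N5. That bond is drawn triple; N5 bears a formal positive charge and is singly bonded to O9, which bears a formal negative charge and ends the chain. The reacting end of this molecule is the chain C8, N5, O9. The second molecule, `c1cncc([C:4]#[CH:6])c1`, is a pyridine ring carrying a carbon-carbon triple bond as a side arm. C4 is the inner carbon of that arm, bonded directly to a ring carbon, with one further ring carbon between that position and the ring nitrogen. C6 is the outer carbon and carries a single hydrogen, the only substituent on that end. Two new bonds form in the same step, C8-C6 and O9-C4, each joining an end of the first chain to an end of the triple bond. The triple bonds C8-N5 and C6-C4 each drop to a double bond. In `CC(=O)[c:8]1[n:5][o:9][c:4](-c2cccnc2)[cH:6]1` the atoms C8, N5, O9, C4 and C6 make up a new ring of five atoms, where C8 bears the acetyl group, C4 the pyridine ring and C6 its hydrogen.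

For this reaction's class there is a card (the numbers of one class's reactions, counted together), made from 42 reactions that we computed ourselves; as drawn, each is a 1,3-dipolar cycloaddition of a nitrile oxide to an alkyne; they all pair a nitrile oxide with a terminal alkyne; where a reaction has more than one path, the card counts the one that bonds the substituted carbon of the alkyne to the oxygen end of the dipole. Measured from the separated molecules, every barrier here is an electronic energy at ωB97M-V/def2-TZVP//B3LYP-D3(BJ)/def2-SVP in the gas phase. Half of the card's barriers lie under 11.2 kcal/mol, half over it; the middle eight tenths reach from 8.6 kcal/mol to 14.7 kcal/mol. The card checks itself: one member is left out and estimated by the median of the rest, and so each in turn; the mean miss is 2.3 kcal/mol, and for 50% of the members the estimate comes within two kcal/mol. Made without this reaction, the estimate is 11.3 kcal/mol. This reaction's calculated barrier is 10.6 kcal/mol. Among the card's barriers this one lies inside the span that holds eight of ten. By 0.7 kcal/mol the estimate is too high: a miss smaller than the card's mean error, 2.3 kcal/mol. At the saddle point, the card has C8-C6 between 2.10 Å and 2.21 Å in eight of ten reactions and estimates 2.16 Å; calculated: 2.11 Å; the card has O9-C4 between 2.39 Å and 3.02 Å in eight of ten reactions and estimates 2.68 Å; calculated: 2.93 Å.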